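What can be trusted before any number? The drawing: `COC(=O)[N:8]=[N+:2]=[N-:5].CO[C:9](C)=[CH2:3]>>COC(=O)[N:8]1[N:2]=[N:5][C@@:9](C)(OC)[CH2:3]1`. N8 carries the ester group and stands at one end of the azide chain N8, N2, N5. C9 carries a methyl and a methoxy group, and C3 is a methylene end. Two bonds form, N8-C3 and N5-C9. C3-C9 drops to a single bond, N8-N2 drops to a single bond, and a five-membered ring closes in the product.

As drawn, from left to right, this step is a 1,3-dipolar cycloaddition of an azide to an alkene.

What should one expect from these groups alone? The forecaster reasoned that the ester group would pull electron density from the azide and lower its empty orbital. It reasoned that the methoxy group would raise the filled orbital of the alkene. The forecaster concluded that this matched pair should give a clearly lower barrier than an alkene and an azide lacking such groups. It expected some cost when C9 became tetrahedral. It expected part of the conjugation between the ester group and N8 to be lost, which would push the barrier back up a little. The forecaster argued that trading one carbon-carbon pi bond and one nitrogen-nitrogen pi bond for two sigma bonds should run downhill. It expected less release than in a carbon-only cycloaddition because the ring would keep three adjacent nitrogens and a quaternary carbon.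

How high is the saddle point, then? The frame comes ahead of any energy: the level is ωB97M-V/def2-TZVP//B3LYP-D3(BJ)/def2-SVP in the gas phase, the energies are given in electronic energy and a barrier is counted from the separated molecules, unless something else is named. The calculation gives a 27.3 kcal/mol barrier at ωB97M-V/def2-TZVP//B3LYP-D3(BJ)/def2-SVP in the gas phase, in electronic energy, above the separated molecules. The blind forecast of 17.0 kcal/mol for the barrier in electronic energy above the separated molecules at ωB97M-V/def2-TZVP//B3LYP-D3(BJ)/def2-SVP in the gas phase lies 10.3 kcal/mol under the calculated value.

But is a bare electronic energy the right thing to quote? Zero-point energy is the vibrational energy that a molecule keeps even in its lowest vibrational state. Adding it yields a 27.9 kcal/mol barrier at ωB97M-V/def2-TZVP//B3LYP-D3(BJ)/def2-SVP in the gas phase, in electronic energy with zero-point energy, above the separated molecules. And what of enthalpy? Here the saddle point stands at a 27.5 kcal/mol barrier at ωB97M-V/def2-TZVP//B3LYP-D3(BJ)/def2-SVP in the gas phase, in enthalpy, above the separated molecules.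

What happens once free energy is asked for? The answer is a 39.9 kcal/mol barrier at ωB97M-V/def2-TZVP//B3LYP-D3(BJ)/def2-SVP in the gas phase, in free energy (harmonic, 1 atm), above the separated molecules. Put as a shift, the barrier, counted from the separated molecules, rises by 12.6 kcal/mol when free energy (harmonic, 1 atm) takes the place of electronic energy at B3LYP-D3(BJ)/def2-SVP in the gas phase.

And the low modes? Treated after Grimme, they bring a 40.9 kcal/mol barrier at ωB97M-V/def2-TZVP//B3LYP-D3(BJ)/def2-SVP in the gas phase, in free energy (low modes after Grimme, 1 atm), above the separated molecules.

Which standard state is meant? The harmonic treatment offers a 38.0 kcal/mol barrier at ωB97M-V/def2-TZVP//B3LYP-D3(BJ)/def2-SVP in the gas phase, in free energy (harmonic, 1 M), above the separated molecules. The treatment after Grimme offers a 39.0 kcal/mol barrier at ωB97M-V/def2-TZVP//B3LYP-D3(BJ)/def2-SVP in the gas phase, in free energy (low modes after Grimme, 1 M), above the separated molecules.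

Where does the step lead? The step has a reaction energy of -23.9 kcal/mol at ωB97M-V/def2-TZVP//B3LYP-D3(BJ)/def2-SVP in the gas phase, in electronic energy, between the minima at the two ends of the path. It also has a reaction energy of -18.4 kcal/mol at B3LYP-D3(BJ)/def2-SVP in the gas phase, in electronic energy, between the minima at the two ends of the path. The calculation adds a reaction energy of -28.6 kcal/mol at ωB97M-V/def2-TZVP//B3LYP-D3(BJ)/def2-SVP in the gas phase, in electronic energy, between the separate, relaxed molecules of the two sides. On the energy of the whole step, the blind forecast of -28.0 kcal/mol for the reaction energy in electronic energy between the separate, relaxed molecules of the two sides at ωB97M-V/def2-TZVP//B3LYP-D3(BJ)/def2-SVP in the gas phase lies 0.6 kcal/mol over the calculated value and counts as a hit.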